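`COC(=O)C[n:2]1[n:8][n:9][c:1](C(F)(F)F)[n:6]1`

What can be trusted before any number appears? Only what the drawing shows. The drawn reactant holds a ring of five atoms. C1 carries the trifluoromethyl group. N2 carries a methylene group, and that methylene leads on to a methyl ester. N6, N8 and N9 carry no group at all. In the ring, N2 is joined to N8 and to N6, while C1 is joined to N9 and to N6, and N8 is joined to N9.

The step as drawn is `COC(=O)C[n:2]1[n:8][n:9][c:1](C(F)(F)F)[n:6]1>>COC(=O)C[N-:2][N+:6]#[C:1]C(F)(F)F.[N:8]#[N:9]`.

As drawn, from left to right, this step is a loss of dinitrogen from a 2,5-disubstituted tetrazole to a nitrile imine.

Which bonds have to go? Reading both sides of the drawing, two ring bonds break: C1-N9 and N2-N8. N8 and N9 leave as dinitrogen, joined by a triple bond in the drawn product. C1, N6 and N2 stay with the trifluoromethyl group and the ester chain, and C1 and N6 are drawn with a triple bond there. That fragment also shows formal charges: minus on N2, plus on N6. The drawing ends there. It tells us neither the cost of the step, nor which bond yields first, nor where the summit lies.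

From the structures alone, what would one expect? The forecaster reasoned that the nitrile imine would be a high-energy species. It concluded that the step should cost energy, and it put a figure on the barrier. The forecaster argued that a nitrogen-nitrogen single bond should be the intrinsically weaker kind. It also expected the ester-bearing chain to stabilise negative charge developing on N2. Hence the forecaster expected N2-N8 to stretch first, with C1-N9 following. Both changes should belong to a single concerted stage. Since the step should cost energy, the transition state should sit late.

Each of those claims needs a number, and each number needs its terms. Before any energy is weighed, barriers are counted from the minimum at the reactant end of the path; unless something else is named they are given in electronic energy, in the gas phase, at B3LYP-D3(BJ)/def2-SVP. By bond order is meant the Wiberg bond order in the IAO basis.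

What do the two breaking bonds look like partway up? 26% into the stretch of the path in which the bonds change, the electronic energy at B3LYP-D3(BJ)/def2-SVP in the gas phase stands at 28.3 kcal/mol above the minimum at the reactant end of the path; C1-N9 is 1.38 Å long (bond order 1.16), N2-N8 is 1.86 Å long (0.69).

One point leaves the summit open, and a barrier needs the summit. How high is it? The climb as a whole comes out as a barrier in electronic energy above the minimum at the reactant end of the path at B3LYP-D3(BJ)/def2-SVP in the gas phase that comes to 43.2 kcal/mol. Right beside it stands a barrier in electronic energy above the minimum at the reactant end of the path at ωB97M-V/def2-TZVP//B3LYP-D3(BJ)/def2-SVP in the gas phase that comes to 50.7 kcal/mol. What of the figure named from the structures alone? The blind forecast of 40.0 kcal/mol for the barrier in electronic energy above the minimum at the reactant end of the path at B3LYP-D3(BJ)/def2-SVP in the gas phase lies 3.2 kcal/mol under the calculated value.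

Height leaves the location open. Where along the stretch does the summit stand? The transition state lies at 64% of the stretch of the path in which the bonds change. On position, the blind forecast that the transition state would be late holds: judged by how far the bond changes have come, the transition state is late.

Location, in turn, leaves the sequence open. Do the two breaking bonds give way at once, or one after the other? The answer needs one number for each bond. N2-N8 is half changed at 30% of the stretch of the path in which the bonds change. For the other breaking bond, C1-N9 is half changed at 58% of that stretch. Regarding the sequence, the blind forecast that N2-N8 would change before C1-N9 along the path holds: along the path C1-N9 lags behind N2-N8.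

Does the path pause anywhere between those two changes? The forecast that the path would run in one stage holds: the path runs in one stage.

One thing remains to inspect: the same two bonds past the summit, near the close of the stretch. How much of each bond still stands there? 97% into the stretch of the path in which the bonds change, the electronic energy at B3LYP-D3(BJ)/def2-SVP in the gas phase stands at 32.8 kcal/mol above the minimum at the reactant end of the path; C1-N9 is 2.34 Å long (bond order 0.09), N2-N8 is 2.54 Å long (0.07). At 97% of that stretch the path is not yet at its end: the energy there lies 10.1 kcal/mol above the minimum at the product end of the path. The calculation finds a reaction energy of 22.7 kcal/mol in electronic energy between the minima at the two ends of the path at B3LYP-D3(BJ)/def2-SVP in the gas phase.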